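`CC(=O)O/[CH:3]=[CH:6]/[CH:7]=[CH2:2].C[N:8]=[O:4]`

Notes for later, groups first. An acetoxy group sits on C3, one end of the diene `CC(=O)O/[CH:3]=[CH:6]/[CH:7]=[CH2:2]`; the other end, C2, is a bare methylene. A methyl group sits on N8 of nitrosomethane, `C[N:8]=[O:4]`, and O4 carries nothing beyond its double bond to N8. The reaction as drawn: `CC(=O)O/[CH:3]=[CH:6]/[CH:7]=[CH2:2].C[N:8]=[O:4]>>CC(=O)O[C@H:3]1[CH:6]=[CH:7][CH2:2][N:8](C)[O:4]1`. As drawn, from left to right, this step is a hetero-Diels-Alder reaction of a diene with a heterodienophile.

The diene chain runs C3, C6, C7, C2, with double bonds at C6-C3 and C2-C7, and the acetoxy group and C7 are drawn trans across C6-C3. The reacting atoms are the two chain ends plus N8 and O4. Two bonds form, with C2-N8 at the methylene end and C3-O4 at the acetoxy end. C6-C3 drops to a single bond, C2-C7 drops to a single bond, and N8-O4 drops to a single bond, while C7-C6 rises to a double bond. The product `CC(=O)O[C@H:3]1[CH:6]=[CH:7][CH2:2][N:8](C)[O:4]1` has a new six-membered ring. C3 now bears two oxygens, O4 and the acetoxy oxygen, plus one hydrogen, and is drawn as a stereocentre; N8 bears its methyl group, C2 and O4.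

One level throughout, B3LYP-D3(BJ)/def2-SVP, geometries and harmonic frequencies included; 298.15 K, ideal gases at 1 atm each; in this class two molecules meet at the saddle point; each barrier is taken from the separated molecules. From electronic to Gibbs free energy a barrier adds three changes: zero-point energy, thermal enthalpy, and entropy times minus the temperature. This step's barrier is 3.1 kcal/mol in electronic energy and 18.4 kcal/mol in free energy: a correction of +15.3 kcal/mol. +13.9 kcal/mol is the entropy term by itself: where two molecules moved and turned freely, one unit does so at the saddle point, and the rest has become vibration. 630 of this class's steps give a median correction of +15.1 kcal/mol; their middle four fifths span +14.2 kcal/mol to +15.9 kcal/mol; the step told here lies inside that range. A margin of 0.9 kcal/mol around the electronic barrier plus 15.1 kcal/mol took in at least four in five of these steps: keep it for a further step. For this step the sum is 18.2 kcal/mol, the computed barrier 18.4 kcal/mol: a gap of 0.2 kcal/mol, inside the margin. This step's electronic barrier is better taken from ωB97M-V/def2-TZVP, which on the same geometries gives 12.6 kcal/mol.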